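`[H]/N=[C:5]([C:9](=C)O)/[C:3](N)=[N:2]/C`

Student: How high is the barrier when the enol carbon C9 moves from C5 to N2, and what does the transition state look like?

Tutor: Let me begin with what a forecaster thought who saw nothing but the drawn structures. The forecaster pictured the step as a shift of a carbon substituent across three atoms of the backbone. To the forecaster, the migrating carbon would have to keep partial bonding to both ends at once. It reasoned that such a geometry should be poorly aligned with the pi system of the backbone. The forecaster judged that the enol group would give the migrating carbon only slight help, and it thought that the amino group and the methyl group would not make the shift easy either. From this a demanding barrier was expected. The forecaster also argued that the cumulated product should lie above the conjugated reactant in energy, so the transition state was expected to look like the product. The old bond was expected to be clearly stretched there, and the new bond was expected to be only slightly longer than the old one.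

Now the structures themselves. The reactant is `[H]/N=[C:5]([C:9](=C)O)/[C:3](N)=[N:2]/C` and the product is `C=[C:9](O)[N:2](C)[C:3](N)=[C:5]=N`. C9 bears the hydroxyl group and a terminal methylene group. In the reactant it is attached to C5, the carbon of the imine. C5 is joined to C3, which carries the amino group, and C3 is joined to N2, which carries the methyl group. C9-N2 forms and C5-C9 breaks, and the reacting atoms C9, C5, C3 and N2 make a ring of four atoms at the transition state.

Start with the geometry of the new bond. The optimised saddle point has C9-N2 at 1.54 Å at the transition state, to be set beside C9-N2 at 1.40 Å at the product end of the path. On this distance, the blind forecast of 2.08 Å for C9-N2 at the transition state was 0.54 Å too long. The old bond starts from C5-C9 at 1.51 Å at the reactant end of the path, and the saddle point shows C5-C9 at 1.90 Å at the transition state. The forecast of 2.02 Å for C5-C9 was 0.12 Å too long, which counts as a hit.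

How far have the two bonds come in electronic terms? A word on definitions: by bond order is meant the Wiberg bond order in the IAO basis, by charge the IAO charge, at B3LYP-D3(BJ)/def2-SVP. In the calculation, C9-N2 has covered 72% of the way to its product bond order at the transition state, while C5-C9 has covered 48% of the way to its product bond order. As for the sequence, along the path C9-N2 changes before C5-C9, and the path runs in one stage. Counting both, on average the two forming and breaking bonds stand at 60% of their change in bond order at the transition state. Concerning the place of the saddle point on the path, the blind forecast that the transition state would be late holds: the transition state is late.

That leaves the energies, and a convention comes with them: unless something else is named, an energy here is an electronic energy at ωB97M-V/def2-TZVP on geometries from B3LYP-D3(BJ)/def2-SVP in the gas phase, and a barrier is counted from the minimum at the reactant end of the path. Between the two ends the calculation finds a 37.5 kcal/mol reaction energy in electronic energy between the minima at the two ends of the path at ωB97M-V/def2-TZVP//B3LYP-D3(BJ)/def2-SVP in the gas phase. The climb to the saddle point comes out as a 73.3 kcal/mol barrier in electronic energy above the minimum at the reactant end of the path at ωB97M-V/def2-TZVP//B3LYP-D3(BJ)/def2-SVP in the gas phase. For your question about the height, the blind forecast of 47.0 kcal/mol for the barrier in electronic energy above the minimum at the reactant end of the path at ωB97M-V/def2-TZVP//B3LYP-D3(BJ)/def2-SVP in the gas phase was 26.3 kcal/mol too low.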